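In `COC(=O)c1ccc([C@H:3]([CH:5]=[CH2:2])[S:1][C:9]#[N:6])cc1>>COC(=O)c1ccc(/[CH:3]=[CH:5]/[CH2:2][N:6]=[C:9]=[S:1])cc1`, N6-C2 has to form and S1-C3 has to break.

As drawn, from left to right, this step is a [3,3]-sigmatropic rearrangement of an allylic cyanate or thiocyanate to an isocyanate or isothiocyanate.

What is the starting molecule? Its core is a benzene ring, a ring of six carbon atoms, with two groups at opposite positions. One of them is the ester group, a methyl ester. The other is attached through C3. Besides the benzene ring, C3 carries one hydrogen, the sulfur atom S1 and the vinyl unit made of C5 and C2, with C2 as its methylene end. S1 is joined to C9, and C9 is joined to N6 by a triple bond. As drawn, C3 is a stereocentre.

What is the product? The benzene ring and the ester group are unchanged. C3 now carries one hydrogen, the benzene ring and a double bond to C5, and that double bond is drawn trans. C3 is no stereocentre in this structure. C2 is a methylene group between C5 and N6. The chain then runs from N6 through C9 to S1, with a double bond on each side of C9, and S1 is its terminal atom.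

What becomes of the bonds between the new link and the broken one? C3-C5 rises to a double bond. C5-C2 drops to a single bond. C9-S1 rises to a double bond. N6-C9 is drawn triple in the reactant and double in the product.

What stands at the reacting atoms? At C3 stands the benzene ring, which bears the ester group at the position opposite. C3 also keeps its hydrogen through the step. C5 carries one hydrogen at both ends of the step. C2 carries two hydrogens at both ends and no other group. C9 carries no group at all: its two neighbours are S1 and N6, in the reactant and in the product alike.

What shape do these atoms take on the way? At the saddle point the reacting atoms form a ring of six atoms: S1, C9, N6, C2, C5 and C3, in that order around it.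

A bond's progress is the share made of its change in Wiberg bond order from end to end of the path; the energies, electronic, in the gas phase, at B3LYP-D3(BJ)/def2-SVP, count from the minimum at the reactant end of the path. This step's barrier is 12.1 kcal/mol and its reaction energy -16.4 kcal/mol. The saddle point has N6-C2 at 2.25 Å (bond order 0.24) and S1-C3 at 2.67 Å (bond order 0.28).

There the two forming and breaking bonds have come 47% of their way on the mean; in its class, 168 steps computed alike, the median is 38% and eight of ten lie between 34% and 47%: this step lies at the upper edge of that span, within a point of its end. Halved at the median of their reaction energies, -29.7 kcal/mol, these steps show a median of 36% at the saddle points of the more downhill half and of 40% in the other half: in this class the bonds have come less far at the saddle points of the more downhill steps; this step is of the less downhill half. Its class beside two others computed alike, in the order of their median reaction energies; each gives that median and the median of how far the bonds have come at the saddle points: 105 steps of the kind a 1,3-dipolar cycloaddition of a carbonyl oxide to an alkene: -52.4 kcal/mol, 21%; this step's own class, 168 steps: -29.7 kcal/mol, 38%; 60 steps of the kind a four-centre elimination of a hydrogen halide: +14.1 kcal/mol, 50%. In this step's class the bonds have come within 9 points of the class's median in eight of ten or more of the steps: so much to allow for on a next step of the class; less far the more downhill that next step is. With the geometries unchanged, a better level, ωB97M-V/def2-TZVP, gives this step a barrier of 22.8 kcal/mol and a reaction energy of -7.2 kcal/mol. At ωB97M-V/def2-TZVP the median reaction energy for this step's class would be about -24 kcal/mol in place of -29.7 kcal/mol.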